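How high is the barrier for adding the dimethylaminomethyl radical to this substrate, and how long is the new bond at the saddle point?

Start with what the forecaster could see: the structures and the bonds that change. It saw no energy and no length from the calculation. Here is the step as drawn: `N(Cc1ccc(C)cc1)[C:7](c1n(C)c2c(cc(cc2)F)c1/C=C1\C(=NOC1=O)C)=[CH2:5].C[N:3]([CH2:8])C>>c1cc(C)ccc1CN[C:7]([CH2:5][CH2:8][N:3](C)C)c1c(c2cc(ccc2n1C)F)/C=C1/C(=O)ON=C1C`. The step is an addition of a carbon radical to the methylene carbon of a vinyl arene.

In the substrate, C5 is the methylene carbon, doubly bonded to C7, and C7 carries an amino nitrogen and an indole ring. In the radical, C8 is bonded to N3, which bears two methyl groups. The product has a new bond C5-C8, C5-C7 drops to a single bond, and C7 is the radical carbon.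

The forecaster reasoned that the nitrogen lone pair would make this radical strongly nucleophilic. It judged the amino group on C7 a drawback, since that group should make the alkene a poor partner for such a radical. It reasoned that the isoxazolone attached through a vinyl link would lower the acceptor orbitals of the alkene and give some polar match. The forecaster expected the radical formed at C7 to be tertiary and delocalised through the indole, which should lower the barrier. It also assumed that the large substrate would bind the small radical, and that losing part of this binding at the transition state would push the barrier back up. The forecaster pictured an early transition state for an exothermic step, so the C5-C8 distance there should be long.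

Now to the calculation. The coordinates and energies were produced by OrbMol v2 (a neural network potential). Barriers start from the complex of both partners, as gas-phase electronic energy.

Take the height of the barrier. For this addition the calculation finds a 6.2 kcal/mol barrier; the blind guess of 7.0 kcal/mol for the barrier came out 0.8 kcal/mol too high. The whole step comes with a reaction energy that comes to -22.8 kcal/mol between the minima at either end. The start is one located arrangement of the partners, in one conformer, which need not be the lowest.

Now the bonds. The optimised structures put C5-C7 at 1.33 Å in the path's first minimum, C5-C7 at 1.37 Å in the transition state and C5-C7 at 1.49 Å at the path's end. The bond from the radical carbon to its nitrogen appears with N3-C8 of length 1.37 Å at the reactant end of the path, N3-C8 at 1.37 Å in the transition structure and N3-C8 at 1.44 Å at the path's product end.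

That leaves the new bond, computed with C5-C8 at 1.55 Å at the product end. The figure you asked about is C5-C8 at 2.33 Å at the saddle; the guess of 2.33 Å for C5-C8 came out right to the printed digit. The potential approximates ωB97M-V with def2-TZVPD.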